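`[Pd:2](<-[P:4](c1ccccc1)(c1ccccc1)c1ccccc1)([CH2:5][CH2:6]c1cc(cc(Cl)c1-n1/c(=N/[H])sc(n1)-c1ccccc1F)Cl)[Br:3]`

What sits next to the palladium, Pd2, when you open this step? Look at the drawing first: `[Pd:2](<-[P:4](c1ccccc1)(c1ccccc1)c1ccccc1)([CH2:5][CH2:6]c1cc(cc(Cl)c1-n1/c(=N/[H])sc(n1)-c1ccccc1F)Cl)[Br:3]>>[PdH:2]<-1([Br:3])(<-[CH2:5]=[CH:6]1c1cc(cc(Cl)c1-n1/c(sc(n1)-c1c(cccc1)F)=N/[H])Cl)<-[P:4](c1ccccc1)(c1ccccc1)c1ccccc1`

At the start Pd2 bears triphenylphosphine and bromide. The third neighbour you can see is C5, a methylene carbon, and it leads on to C6, which carries H6 and an aryl ring. On that ring you find two chlorines and, on the carbon next to the one holding C6, a five-membered ring attached through nitrogen. This five-membered ring contains sulfur and two nitrogens, with an imine on the carbon between sulfur and nitrogen and a fluorophenyl group on its other carbon. An arrow shows a ligand atom that lends electrons to the metal, and arrows from neighbouring carbons stand together for one side-on hold. In kind, the step is a beta-hydride elimination at palladium. As drawn, Pd2-H6 forms, and C6-H6 breaks; C6 joins Pd2 as part of the bound alkene. OrbMol v2 (a neural network potential) yielded geometries and energies. Where does H6 sit before it moves? At the start H6 and C6 are held by Pd2 in an agostic contact, which the drawing omits. And how do the atoms stand around the metal? At the start C5 stands across Pd2 from P4, at the end the former H6 from Br3; rearranged forms were not computed.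

A forecaster was given the kind of step, the drawing and a short note on the start, and no number, and reasoned that the agostic start had already paid much of the cost of bringing the hydrogen to the metal, leaving a short slide of H6 from C6 onto Pd2 and a low barrier. C5 opposite P4 looked strained to the forecaster, with two strong donors competing across the metal, whereas the end paired the weaker alkene donor with the phosphine and the hydride with the weak bromide, and that pairing seemed to offset much of the cost of breaking the carbon-hydrogen bond. The benzylic position of C6 suggested a somewhat weakened bond to H6 and some conjugation of the new alkene with the aryl ring, though the forecaster, mistakenly placing a chlorine ortho to the chain when both chlorines are meta to it, judged that this chlorine and the heterocycle twisted the ring, limited that gain and crowded the metal. The electron-poor aryl group, the forecaster thought, made the alkene a modest donor and a reasonable acceptor. Overall the step was expected to run slightly uphill, with the agostic contact giving way to a hydride and a bound alkene of similar total stability. The saddle point was pictured as fairly late, with Pd2-H6 almost a full hydride bond and C6-H6 well stretched.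

Now set this against the calculation. How far does H6 travel from C6? C6-H6 goes from 1.17 Å in the first minimum to 1.66 Å at the saddle point. The guess of 1.48 Å for C6-H6 at the saddle point proved 0.18 Å too short. And how near does it come to the metal? Pd2-H6 is 1.57 Å at the saddle point and 1.53 Å in the second minimum. The guess of 1.60 Å for Pd2-H6 at the saddle ended up 0.03 Å too long. What happens to the two carbons of the chain? Pd2-C6 moves from 2.35 Å in the first minimum to 2.26 Å at the transition state. Pd2-C5 moves from 2.00 Å in the first minimum to 2.12 Å in the transition structure and to 2.28 Å in the second minimum. C5-C6 is 1.50 Å in the first minimum, 1.40 Å at the transition state and 1.36 Å in the second minimum. And the other ligands? Pd2-P4 goes from 2.39 Å through 2.32 Å in the transition state to 2.26 Å. Pd2-Br3 comes to 2.51 Å at the transition state, against 2.45 Å in the first minimum and 2.55 Å in the second minimum.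

Turn now to the energies. OrbMol v2 aims to copy ωB97M-V/def2-TZVPD; a small network taught at that level on similar steps corrected the electronic energies. Zero-point energy is not part of the electronic energies, and a hydrogen moves in this step. Gas-phase electronic energy is meant, counted from the first minimum. On that scale you read an activation barrier of 4.2 kcal/mol. A single starting conformer stands behind the barrier. The guess of 5.0 kcal/mol for the barrier came out 0.8 kcal/mol too high. Where does the end stand against the start? The end lies 1.9 kcal/mol above the start. The guess of 2.0 kcal/mol for end minus start proved 0.1 kcal/mol too high. One barrier of the step, forward or back, lies near the method's error.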